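Two bonds have to break in `CO[C@@]1(C)C[C@@H:1]2[C:6](=O)[O:7][C@H:4]1[CH:8]=[CH:3]2>>O=[C:6]=[O:7].CO[C@@]1(C)C[CH:1]=[CH:3][CH:8]=[CH:4]1`: C1-C6 and C4-O7. Those two breaks release the bridge made of C6 and O7 as a molecule of its own, and O7-C6 rises to a double bond. What has to be made lies in the six-membered carbon ring: C1-C3 rises to a double bond, C8-C4 rises to a double bond, and C3-C8 drops to a single bond. The ring carbon with the methoxy and methyl groups is bonded to C4, and a methylene group joins it to C1. As drawn, from left to right, this step is a retro-Diels-Alder loss of carbon dioxide from the bicyclic adduct of a 2-pyrone and an alkene.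

The drawing shows the bonds and leaves the energy open. How high is the saddle point for losing carbon dioxide? How much does that figure depend on the level of theory? And does the reaction energy keep one sign from level to level?

The saddle point and the minima on both sides were optimised at B3LYP-D3(BJ)/def2-SVP, and every other level here is a single point on those geometries. Here the level is B3LYP-D3(BJ)/def2-SVP in the gas phase, energies are told in electronic energy and a barrier is measured from the reactant at its lowest located minimum, save where something else is named.

Start with what each other level does to the barrier. Only the basis set changes in the opening case: going from B3LYP-D3(BJ)/def2-SVP to B3LYP-D3(BJ)/def2-TZVP//B3LYP-D3(BJ)/def2-SVP, in electronic energy in the gas phase, lowers the barrier, counted from the reactant at its lowest located minimum, by 2.7 kcal/mol. Next, a new functional and a new basis set come in at once: going from B3LYP-D3(BJ)/def2-SVP to M06-2X/6-31G(d)//B3LYP-D3(BJ)/def2-SVP, in electronic energy in the gas phase, raises the barrier, counted from the reactant at its lowest located minimum, by 9.6 kcal/mol. Back on the original basis set with another functional, going from B3LYP-D3(BJ)/def2-SVP to PBE0-D3(BJ)/def2-SVP//B3LYP-D3(BJ)/def2-SVP, in electronic energy in the gas phase, raises the barrier, counted from the reactant at its lowest located minimum, by 5.5 kcal/mol. The two remaining levels each bring their own functional: going from B3LYP-D3(BJ)/def2-SVP to ωB97M-V/def2-TZVP//B3LYP-D3(BJ)/def2-SVP, in electronic energy in the gas phase, raises the barrier, counted from the reactant at its lowest located minimum, by 7.3 kcal/mol, and going from B3LYP-D3(BJ)/def2-SVP to ωB97X-D/def2-SVP//B3LYP-D3(BJ)/def2-SVP, in electronic energy in the gas phase, raises the barrier, counted from the reactant at its lowest located minimum, by 7.7 kcal/mol.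

A chemist planning a route wants the figures themselves as well. On the geometries optimised at B3LYP-D3(BJ)/def2-SVP, the saddle point's and those of the minima on both sides, the barrier in electronic energy above the reactant at its lowest located minimum in the gas phase comes to 32.6 kcal/mol at B3LYP-D3(BJ)/def2-SVP, 29.9 kcal/mol at B3LYP-D3(BJ)/def2-TZVP, 42.2 kcal/mol at M06-2X/6-31G(d), 38.1 kcal/mol at PBE0-D3(BJ)/def2-SVP, 39.9 kcal/mol at ωB97M-V/def2-TZVP and 40.3 kcal/mol at ωB97X-D/def2-SVP.

Now the two sides of the step, `CO[C@@]1(C)C[C@H]2C=C[C@@H]1OC2=O` against `O=C=O` plus `CO[C@]1(C)C=CC=CC1`. The calculation arrives at a reaction energy that comes to -4.4 kcal/mol between the separate, relaxed molecules of the two sides, in electronic energy at B3LYP-D3(BJ)/def2-SVP in the gas phase. Next stands a reaction energy that comes to -11.1 kcal/mol between the separate, relaxed molecules of the two sides, in electronic energy at B3LYP-D3(BJ)/def2-TZVP//B3LYP-D3(BJ)/def2-SVP in the gas phase. The following two levels give a reaction energy that comes to 2.3 kcal/mol between the separate, relaxed molecules of the two sides, in electronic energy at M06-2X/6-31G(d)//B3LYP-D3(BJ)/def2-SVP in the gas phase and a reaction energy that comes to 2.9 kcal/mol between the separate, relaxed molecules of the two sides, in electronic energy at PBE0-D3(BJ)/def2-SVP//B3LYP-D3(BJ)/def2-SVP in the gas phase. The remaining pair brings a reaction energy that comes to -2.9 kcal/mol between the separate, relaxed molecules of the two sides, in electronic energy at ωB97M-V/def2-TZVP//B3LYP-D3(BJ)/def2-SVP in the gas phase and a reaction energy that comes to -0.9 kcal/mol between the separate, relaxed molecules of the two sides, in electronic energy at ωB97X-D/def2-SVP//B3LYP-D3(BJ)/def2-SVP in the gas phase.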